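The reaction as drawn, `FC(F)(F)[C:4]([CH:3]=[CH2:1])=[O:2].C1[CH:7]=[CH:8]1>>FC(F)(F)[C:4]1=[CH:3][CH2:1][C@@H:7]2C[C@@H:8]2[O:2]1`, places a trifluoromethyl group on C4, the carbonyl carbon of the ketone, next to the carbonyl oxygen O2 and to the vinyl group made up of C3 and C1. The step drawn here, read from left to right, is a hetero-Diels-Alder reaction of a heterodiene with an alkene. The heterodiene is `[CH2:1]=[CH:3][C:4](=[O:2])C(F)(F)F`, trifluoromethyl vinyl ketone, and its four-atom chain runs from the methylene end C1 through C3 and C4 to O2. C1 bears two hydrogens and C3 bears one, while C4 bears the trifluoromethyl group. The alkene is `[CH:8]1=[CH:7]C1`, cyclopropene, whose double bond C7-C8 lies inside a three-membered ring. The third atom of that ring is a methylene carbon joined to both C7 and C8, and each of C7 and C8 bears one hydrogen. The free alkene is symmetrical as drawn, so the labels C7 and C8 distinguish its two carbons by the partner each receives. Two bonds form: C1-C7 joins the methylene end of the heterodiene to one alkene carbon, and O2-C8 joins the carbonyl oxygen to the other. Within the heterodiene, C4-O2 drops to a single bond, C1-C3 drops to a single bond, and C3-C4 rises to a double bond. In the alkene, C7-C8 drops to a single bond and remains a side of the three-membered ring. At the saddle point the reacting atoms form a ring of six atoms, and the transition state is exo. The product has a new ring containing O2, fused along C7-C8 to the retained three-membered ring; in it C4 carries the trifluoromethyl group, C1 is a ring methylene, and C7 and C8 are stereocentres as drawn. Electronic energies in the gas phase, barriers from the separated molecules; both levels on geometries from B3LYP-D3(BJ)/def2-SVP. +2.6 kcal/mol: by so much this step's barrier moves from B3LYP-D3(BJ)/def2-SVP, 6.1 kcal/mol, to B3LYP-D3(BJ)/def2-TZVP, 8.7 kcal/mol. The 153 steps of its class computed alike show +3.8 kcal/mol in the median for that change, eight of ten between +3.0 kcal/mol and +4.5 kcal/mol: this step lies under the lower end of that span. The barrier at B3LYP-D3(BJ)/def2-SVP with the class's median added came within 0.8 kcal/mol of the barrier at B3LYP-D3(BJ)/def2-TZVP in eight of ten or more of these steps: allow for as much on a next step of the class. For this step the sum did not come within the allowance: 9.9 kcal/mol, 1.2 kcal/mol from its barrier at B3LYP-D3(BJ)/def2-TZVP; taken as it is, the barrier at B3LYP-D3(BJ)/def2-SVP misses that at B3LYP-D3(BJ)/def2-TZVP by 2.6 kcal/mol; this step is one of the 153 steps counted.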